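`COC(=O)CC[C@H:4]([CH2:2]C)[O:8][C:6](SC)=[S:7]`

C4 is a secondary carbon: it bears one hydrogen, a two-carbon chain ending in a methyl ester, the oxygen O8, and its neighbour C2. C2 is a methylene carbon that carries a methyl group and the hydrogen H2. O8 leads on to C6, which holds a methylthio group and the doubly bonded sulfur S7. The reaction as drawn is `COC(=O)CC[C@H:4]([CH2:2]C)[O:8][C:6](SC)=[S:7]>>COC(=O)CC/[CH:4]=[CH:2]/C.CS[C:6](=[O:8])[SH:7]`. The step drawn here, read from left to right, is a Chugaev elimination. One molecule, `C[CH2:2][C@@H:4](CCC(=O)OC)[O:8][C:6](=[S:7])SC`, gives two: the alkene `C/[CH:2]=[CH:4]/CCC(=O)OC` and the small sulfur compound `CS[C:6](=[O:8])[SH:7]`. The H2-C2 bond breaks and the H2-S7 bond forms, while C4-O8 breaks. At the saddle point the reacting atoms C2, C4, O8, C6, S7 and H2 form a ring of six atoms. New in the alkene is the C2-C4 double bond, drawn trans, with the ester chain on C4 and the methyl group on C2. In the small product, O8 is now a carbonyl oxygen on C6, and S7 is a thiol sulfur bearing the former H2. Both barriers are electronic energies in the gas phase, counted from the reactant at its lowest located minimum, on geometries from B3LYP-D3(BJ)/def2-SVP. From B3LYP/def2-SVP to B3LYP-D3(BJ)/def2-SVP this step's barrier goes from 36.4 kcal/mol to 37.7 kcal/mol: by +1.3 kcal/mol. The median move among 224 steps of its class computed alike is -0.3 kcal/mol; eight of ten moves range from -1.8 kcal/mol to +1.3 kcal/mol: this step lies at the upper edge of that span. Little comes from the class's median move, -0.3 kcal/mol, so look to the allowance; for a next step computed alike expect the barrier at B3LYP-D3(BJ)/def2-SVP within 1.6 kcal/mol of its barrier at B3LYP/def2-SVP plus the class's median: eight of ten or more of the counted steps lay inside. Before anything is added, this step's two barriers stand 1.3 kcal/mol apart; with the median added the sum reads 36.1 kcal/mol and misses by 1.6 kcal/mol: within the allowance; for this one step adding the median widens the miss. This step is itself among the 224 steps counted.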